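`C[CH:7]=[N+:3]=[N-:5].CCS(=O)(=O)[C:1]#[N:8]>>CCS(=O)(=O)[C:1]1=[N:8][N:5]=[N:3][C@H:7]1C`

`[CH2:7]=[N+:3]=[N-:5].CCS(=O)(=O)[C:1]#[N:8]>>CCS(=O)(=O)[C:1]1=[N:8][N:5]=[N:3][CH2:7]1`

One class holds both reactions shown: taken from left to right as drawn, either one is a 1,3-dipolar cycloaddition of a diazo compound to a cyano group.

The methyl member has a methyl group on C7 at the position where the hydrogen member has a hydrogen atom. On the left-hand side of each reaction stand two separate molecules. One is the diazo compound, a chain of C7, N3 and N5 with a positive formal charge on N3 and a negative one on N5; C7 bears a hydrogen atom and the varied group. The other, common to both members, is a nitrile whose carbon C1 carries the ethylsulfonyl group and is triply bonded to N8. On the right-hand side of each reaction stands one molecule, with a five-membered ring of C1, N8, N5, N3 and C7. Two bonds exist there that the left-hand side lacks: C7-C1 and N5-N8 are new. C7-N3, a double bond on the left-hand side, drops to a single bond. C1-N8, triple on the left-hand side, is a double bond on the right-hand side. The formal charges on N3 and N5 are gone. The varied group sits directly on C7, an atom whose bonds change: on the left-hand side at the diazo carbon, on the right-hand side at the ring carbon between C1 and N3.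

Reaction energies are ranked with their signs, the more negative being the lower, and not ranked at 1.0 kcal/mol or less apart; the four reaction energies are computed at B3LYP-D3(BJ)/def2-SVP for the gas phase; one definition serves both members: right-hand side less left-hand side, taken between the separate, relaxed molecules of the two sides; neither kind of energy has structures of its own: structures and harmonic frequencies are those of B3LYP-D3(BJ)/def2-SVP; each free energy is that of ideal gases at 1 atm and 298.15 K; where two molecules become one, the free motion of two is traded for vibration in one, and the entropy so lost puts the reaction energy in free energy above the electronic one.

In electronic energy the methyl member shows a reaction energy of -26.7 kcal/mol, the hydrogen member one of -22.9 kcal/mol; the methyl member's reaction energy is the lower of the two, by 3.8 kcal/mol.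

In free energy the reaction energy of the methyl member is -8.9 kcal/mol and that of the hydrogen member -6.4 kcal/mol: the methyl member is lower in reaction energy by 2.5 kcal/mol.

Run the hydrogen member's reaction forwards and the methyl member's backwards, on paper: the energy of that exchange is the hydrogen member's reaction energy less the methyl member's.

The shifts from electronic energy to free energy are +17.8 kcal/mol (the methyl member) and +16.5 kcal/mol (the hydrogen member); with its sign, the difference is +3.8 kcal/mol before and +2.5 kcal/mol after the change, 1.3 kcal/mol apart.

For 47 pairs from 39 reactions of the class, one reaction energy shifts by 17.2 kcal/mol and a pair's difference by 0.5 kcal/mol (median sizes); in eight pairs out of ten the difference changes by 1.3 kcal/mol at most; a lower member can be named in electronic energy in 38 pairs: in free energy the same member is lower in 29, the other in none, and the call is too close in 9; that count includes this pair.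

Given a further pair from this class, take the difference as it stands in electronic energy and use that value in free energy: eight pairs out of ten stay within 1.3 kcal/mol; of the 38 ranked pairs the ranking survives in 29; one reaction energy alone shifts by 17.2 kcal/mol in the median, at least double the 0.5 kcal/mol of a difference; the accuracy of the harmonic treatment is not what these counts test.

The rule, applied to this pair, misses by 1.3 kcal/mol, within the 1.3 kcal/mol allowed; the ranking is the same both times: the methyl member lies lower in electronic energy and in free energy.

How often such an estimate holds was counted on some computed cases of the class; for further cases it may hold less often.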